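In `CC[N+:4](=[CH2:3])[O-:2]` the carbon terminus C3 is an unsubstituted methylene, N4 carries an ethyl group and O2 is the other terminus. In `Clc1ccc([C:9]#[CH:1])cc1` the terminal carbon C1 bears a hydrogen and C9 bears the chlorophenyl ring. The step as drawn is `CC[N+:4](=[CH2:3])[O-:2].Clc1ccc([C:9]#[CH:1])cc1>>CC[N:4]1[CH2:3][CH:1]=[C:9](c2ccc(Cl)cc2)[O:2]1`. As drawn, from left to right, this step is a 1,3-dipolar cycloaddition of a nitrone to an alkyne. C3-C1 forms and O2-C9 forms, so the oxygen ends up on the carbon that carries the ring, and C3-N4 drops to a single bond while C1-C9 drops from a triple to a double bond. At the transition state the reacting atoms form a ring of five atoms.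

From these structures the forecaster reasoned that the chlorine would make the alkyne marginally more electron poor and nudge the barrier down a little. It thought alkynes somewhat less reactive than alkenes as partners in this class. It reasoned that a linear system would have to distort and that the aryl ring would be partly deconjugated at C9. On the energy of reaction, the forecaster reasoned that two pi bonds would be traded for two sigma bonds. It reasoned that the charge separation of the nitrone would be relieved. It expected less energy to be released than with an alkene, because a five-membered ring with an internal double bond would form and the weak nitrogen-oxygen bond would remain, but this comparison was mistaken: cycloaddition to an alkyne generally releases more energy, and the nitrogen-oxygen bond remains with either partner.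

What follows is electronic energy at ωB97M-V/def2-TZVP on geometries from B3LYP-D3(BJ)/def2-SVP in the gas phase, with each barrier counted from the separated molecules, wherever nothing else is named. The calculation finds a barrier of 12.6 kcal/mol above the separated molecules, in electronic energy at ωB97M-V/def2-TZVP//B3LYP-D3(BJ)/def2-SVP in the gas phase. The blind forecast of 15.0 kcal/mol for the barrier in electronic energy above the separated molecules at ωB97M-V/def2-TZVP//B3LYP-D3(BJ)/def2-SVP in the gas phase proved 2.4 kcal/mol too high.

Zero-point energy is the vibrational energy that a molecule keeps even in its lowest state. With that term included, the saddle point stands at a barrier of 13.5 kcal/mol above the separated molecules, in electronic energy with zero-point energy at ωB97M-V/def2-TZVP//B3LYP-D3(BJ)/def2-SVP in the gas phase. Enthalpy brings a barrier of 13.1 kcal/mol above the separated molecules, in enthalpy at ωB97M-V/def2-TZVP//B3LYP-D3(BJ)/def2-SVP in the gas phase. Next comes a barrier of 25.0 kcal/mol above the separated molecules, in free energy (harmonic, 1 atm) at ωB97M-V/def2-TZVP//B3LYP-D3(BJ)/def2-SVP in the gas phase. The treatment of the low modes brings a barrier of 26.3 kcal/mol above the separated molecules, in free energy (low modes after Grimme, 1 atm) at ωB97M-V/def2-TZVP//B3LYP-D3(BJ)/def2-SVP in the gas phase. The other standard state brings a barrier of 23.1 kcal/mol above the separated molecules, in free energy (harmonic, 1 M) at ωB97M-V/def2-TZVP//B3LYP-D3(BJ)/def2-SVP in the gas phase. Its counterpart for the low modes is a barrier of 24.4 kcal/mol above the separated molecules, in free energy (low modes after Grimme, 1 M) at ωB97M-V/def2-TZVP//B3LYP-D3(BJ)/def2-SVP in the gas phase.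

The level of theory is the next thing to vary. One set of structures, the saddle point and the minima on both sides as optimised at B3LYP-D3(BJ)/def2-SVP, gives a barrier in electronic energy above the separated molecules in the gas phase of 6.8 kcal/mol at B3LYP-D3(BJ)/def2-SVP, 11.3 kcal/mol at B3LYP-D3(BJ)/def2-TZVP, 9.0 kcal/mol at M06-2X/6-31G(d), 9.3 kcal/mol at PBE0-D3(BJ)/def2-TZVP and 12.6 kcal/mol at ωB97M-V/def2-TZVP. Set against the level of the geometries, going from B3LYP-D3(BJ)/def2-SVP to B3LYP-D3(BJ)/def2-TZVP//B3LYP-D3(BJ)/def2-SVP, in electronic energy in the gas phase, raises the barrier, counted from the separated molecules, by 4.5 kcal/mol. In the same comparison, going from B3LYP-D3(BJ)/def2-SVP to M06-2X/6-31G(d)//B3LYP-D3(BJ)/def2-SVP, in electronic energy in the gas phase, raises the barrier, counted from the separated molecules, by 2.2 kcal/mol. Likewise, going from B3LYP-D3(BJ)/def2-SVP to PBE0-D3(BJ)/def2-TZVP//B3LYP-D3(BJ)/def2-SVP, in electronic energy in the gas phase, raises the barrier, counted from the separated molecules, by 2.5 kcal/mol.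

The step leads to `CCN1CC=C(c2ccc(Cl)cc2)O1`. The path shows a reaction energy that comes to -43.0 kcal/mol between the minima at the two ends of the path, in electronic energy at B3LYP-D3(BJ)/def2-SVP in the gas phase. The step has a reaction energy that comes to -45.4 kcal/mol between the minima at the two ends of the path, in electronic energy at ωB97M-V/def2-TZVP//B3LYP-D3(BJ)/def2-SVP in the gas phase. The calculation also yields a reaction energy that comes to -50.8 kcal/mol between the separate, relaxed molecules of the two sides, in electronic energy at ωB97M-V/def2-TZVP//B3LYP-D3(BJ)/def2-SVP in the gas phase. The blind forecast of -36.0 kcal/mol for the reaction energy in electronic energy between the separate, relaxed molecules of the two sides at ωB97M-V/def2-TZVP//B3LYP-D3(BJ)/def2-SVP in the gas phase proved 14.8 kcal/mol too high.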